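`N#C[C:6]([CH:5]=[CH2:7])=[CH2:8].O=[N+]([O-])[CH:3]=[CH2:4]`

Look at the ring of six reacting atoms: C3 and C4 of `O=[N+]([O-])[CH:3]=[CH2:4]`, and C7, C5, C6 and C8 of `N#C[C:6]([CH:5]=[CH2:7])=[CH2:8]`. Read the change off the drawn structures. C7-C4 forms and C8-C3 forms. C7-C5 drops to a single bond, C6-C8 drops to a single bond, C4-C3 drops to a single bond, and C5-C6 rises to a double bond. What comes out is `N#C[C:6]1=[CH:5][CH2:7][CH2:4][C@H:3]([N+](=O)[O-])[CH2:8]1`, a cyclohexene that carries the nitro group on C3 and the cyano group on C6. The saddle point treated today is the endo one.

Now, how high is the barrier? And what do you mean when you say "the barrier"? You need a convention before any figure. For this hour, energies are given in electronic energy at ωB97M-V/def2-TZVP//B3LYP-D3(BJ)/def2-SVP in the gas phase, unless something else is named, and a barrier is counted from the separated molecules.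

In that convention the saddle point stands behind a 16.7 kcal/mol barrier in electronic energy above the separated molecules at ωB97M-V/def2-TZVP//B3LYP-D3(BJ)/def2-SVP in the gas phase. Keep the same saddle point and change the kind of energy. What comes with the vibrations at rest? You get an 18.6 kcal/mol barrier in electronic energy with zero-point energy above the separated molecules at ωB97M-V/def2-TZVP//B3LYP-D3(BJ)/def2-SVP in the gas phase. The next kind is the enthalpy. The enthalpy of activation is the enthalpy of the saddle point minus that of the starting molecules, thermal terms included. For our ring the calculation finds a 17.7 kcal/mol barrier in enthalpy above the separated molecules at ωB97M-V/def2-TZVP//B3LYP-D3(BJ)/def2-SVP in the gas phase. Then the free energy: the computed value is a 31.9 kcal/mol barrier in free energy (harmonic, 1 atm) above the separated molecules at ωB97M-V/def2-TZVP//B3LYP-D3(BJ)/def2-SVP in the gas phase. What if the low modes are handled differently? Then you quote a 32.4 kcal/mol barrier in free energy (low modes after Grimme, 1 atm) above the separated molecules at ωB97M-V/def2-TZVP//B3LYP-D3(BJ)/def2-SVP in the gas phase. And with another standard state? That gives a 30.0 kcal/mol barrier in free energy (harmonic, 1 M) above the separated molecules at ωB97M-V/def2-TZVP//B3LYP-D3(BJ)/def2-SVP in the gas phase.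

Next you hold the geometries and change the level of theory. Side by side, the barrier in electronic energy above the separated molecules in the gas phase, always with the saddle point and the minima on both sides as optimised at B3LYP-D3(BJ)/def2-SVP, comes to 9.4 kcal/mol at B3LYP-D3(BJ)/def2-SVP, 15.5 kcal/mol at M06-2X/def2-TZVP, 7.9 kcal/mol at PBE0-D3(BJ)/def2-SVP, 17.9 kcal/mol at ωB97X-D/def2-TZVP and 16.7 kcal/mol at ωB97M-V/def2-TZVP. How do these stand against the geometry's own level? Take them in turn: set against B3LYP-D3(BJ)/def2-SVP, PBE0-D3(BJ)/def2-SVP//B3LYP-D3(BJ)/def2-SVP lowers the barrier, counted from the separated molecules, by 1.5 kcal/mol, both in electronic energy in the gas phase. Going on, set against B3LYP-D3(BJ)/def2-SVP, M06-2X/def2-TZVP//B3LYP-D3(BJ)/def2-SVP raises the barrier, counted from the separated molecules, by 6.1 kcal/mol, both in electronic energy in the gas phase. Finally among the levels, set against B3LYP-D3(BJ)/def2-SVP, ωB97X-D/def2-TZVP//B3LYP-D3(BJ)/def2-SVP raises the barrier, counted from the separated molecules, by 8.4 kcal/mol, both in electronic energy in the gas phase.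

What does a surrounding medium do? For the one medium, going from the gas phase to a conductor-like polarizable continuum model of toluene at B3LYP-D3(BJ)/def2-SVP, in electronic energy, lowers the barrier, counted from the separated molecules, by 1.1 kcal/mol. For the other, going from the gas phase to a conductor-like polarizable continuum model of acetonitrile at B3LYP-D3(BJ)/def2-SVP, in electronic energy, lowers the barrier, counted from the separated molecules, by 2.5 kcal/mol.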